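Trust the drawing for connectivity and for nothing further: `CC[C+]([CH:1]=[CH2:9])[C:7](F)=[CH2:3]>>CCC1=[C:7](F)[CH2:3][CH2:9][CH+:1]1`. On the left, one carbon carries the formal positive charge, and it is bonded to three groups: an ethyl group, C1 and C7. C1 holds a hydrogen and is double-bonded to C9, a methylene end. C7 holds the fluorine and is double-bonded to C3, the second methylene end. So the fluorine sits next to C3, while the atom next to C9 bears a hydrogen. Neither C3 nor C9 carries a substituent of its own on the left. The structure on the right holds a five-membered ring. Within that ring, the carbon with the ethyl group is double-bonded to C7, and C1 bears the formal positive charge. The new bond is C9-C3. C9-C1 drops to a single bond, and C7-C3 drops to a single bond.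

The step drawn here, read from left to right, is a 4 pi electrocyclic ring closure of a pentadienyl cation.

The drawing holds atoms and bonds, and it holds no energy, so terms have to be fixed ahead of any number. Here, what follows is electronic energy at B3LYP-D3(BJ)/def2-SVP in the gas phase wherever nothing else is named, with each barrier counted from the minimum at the reactant end of the path. Likewise, the bond orders are of Wiberg's kind, in the IAO basis and the charges are IAO charges. The path runs in one stage.

Now test the drawing against the calculation, atom by atom. Look at the two methylene ends, C9 and C3. How far apart do they stand, and at what energy? 25% into the stretch of the path in which the bonds change, the electronic energy at B3LYP-D3(BJ)/def2-SVP in the gas phase stands at 6.2 kcal/mol above the minimum at the reactant end of the path; C9-C3 is 2.48 Å long (bond order 0.24).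

Where does the transition state lie? The transition state lies at 38% of the stretch of the path in which the bonds change. How high is that saddle point? The calculation gives a barrier of 7.1 kcal/mol in electronic energy above the minimum at the reactant end of the path at B3LYP-D3(BJ)/def2-SVP in the gas phase. Beside it stands a barrier of 6.3 kcal/mol in electronic energy above the minimum at the reactant end of the path at ωB97M-V/def2-TZVP//B3LYP-D3(BJ)/def2-SVP in the gas phase. How far has the bond change come at that saddle point? Judged by how far the bond change has come at the transition state, 29% (under 40% early, over 60% late), the transition state is early; the per cent of the stretch says where it lies on the way, which is another measure.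

Stay with C9-C3, the one bond drawn as new. At what point of the stretch is it half changed? C9-C3 is half changed at 55% of the stretch of the path in which the bonds change. Then how long is C9-C3, and where does the energy stand? 77% into the stretch of the path in which the bonds change, the electronic energy at B3LYP-D3(BJ)/def2-SVP in the gas phase stands at 8.2 kcal/mol below the minimum at the reactant end of the path; C9-C3 is 1.84 Å long (bond order 0.80).

At 77% of that stretch the path is not yet at its end: the energy there lies 20.6 kcal/mol above the minimum at the product end of the path. The step has a -28.8 kcal/mol reaction energy in electronic energy between the minima at the two ends of the path at B3LYP-D3(BJ)/def2-SVP in the gas phase.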